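`O=c1o[cH:8][cH:7][cH:9][cH:1]1.CS(=O)(=O)/[CH:6]=[CH:2]/C>>CS(=O)(=O)[C@H:6]1[C@@H:1]2C(=O)O[C@@H:8]([CH:7]=[CH:9]2)[C@@H:2]1C`

`O=c1o[cH:8][cH:7][cH:9][cH:1]1.C/[CH:2]=[CH:6]/C(F)(F)F>>C[C@@H:2]1[C@@H:8]2OC(=O)[C@@H:1]([CH:9]=[CH:7]2)[C@H:6]1C(F)(F)F`

Read from left to right, both reactions drawn here are of one class: each is a Diels-Alder reaction of a 2-pyrone with an alkene.

In both reactions the pyrone is one and the same molecule: a six-membered ring of five carbons and one oxygen, with a carbonyl carbon beside that oxygen and two conjugated carbon-carbon double bonds. C1 is the ring carbon bonded to the carbonyl carbon, and C8 is the one bonded to the ring oxygen; the diene runs C1, C9, C7, C8. The alkene in each reaction has its double bond between C6 and C2, with a methyl group on C2. In the methylsulfonyl member and the trifluoromethyl member alike, two bonds form, C1-C6 and C8-C2, and no bond breaks. C1-C9 and C7-C8 drop to single bonds, C9-C7 rises to a double bond, and C6-C2 drops to a single bond. The one group that is changed stands on C6: a methylsulfonyl group, bonded through its sulfur, in the methylsulfonyl member, and a trifluoromethyl group in the trifluoromethyl member. C6 gains a bond, so the changed group sits directly on a reacting atom. Each product is a bridged bicyclic lactone: a new carbocycle runs through C1, C6, C2, C8, C7 and C9, and the carbonyl carbon and ring oxygen bridge C1 and C8.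

The kind of energy and the level stay the same throughout: electronic energy, at B3LYP-D3(BJ)/def2-SVP; both media use one set of geometries, optimised in the gas phase; the zero of both barriers is the separated molecules; two barriers that lie 1.0 kcal/mol or less apart count as too close to call. The methylsulfonyl member's barrier stands at 11.5 kcal/mol and the trifluoromethyl member's at 16.7 kcal/mol in the gas phase; the gap is 5.2 kcal/mol, and the lower barrier is the methylsulfonyl member's. The methylsulfonyl member comes to a barrier of 14.2 kcal/mol in a conductor-like polarizable continuum model of acetonitrile, the trifluoromethyl member to one of 17.9 kcal/mol: the two lie 3.7 kcal/mol apart, and the methylsulfonyl member has the lower barrier. Set against the gas phase, the conductor-like model of acetonitrile moves the methylsulfonyl member's barrier by +2.7 kcal/mol and the trifluoromethyl member's by +1.2 kcal/mol; the gap between the two, counted as the trifluoromethyl member's barrier less the methylsulfonyl member's, changes from +5.2 kcal/mol to +3.7 kcal/mol, by 1.5 kcal/mol. Across 178 counted pairs of 125 reactions in this class, the same change of medium moves a barrier by 0.6 kcal/mol in the median and a pair's gap by 0.7 kcal/mol, sizes without sign; eight of ten gaps move by 1.2 kcal/mol or less; counted over the 128 pairs whose gap is called in the gas phase: the same order in the conductor-like model of acetonitrile in 111, the other order in none, too close to call in 17; the count takes in this pair too. Turning to a further pair of the class, the gap in the gas phase stands for the gap in the conductor-like model of acetonitrile, give or take 1.2 kcal/mol in eight cases of ten; a barrier by itself moves by 0.6 kcal/mol in the median, no further than a gap (0.7 kcal/mol); how true the continuum model is lies outside these numbers. The gap of this pair moves by 1.5 kcal/mol, which lies beyond the 1.2 kcal/mol that covers eight cases of ten; and the order stands: the lower barrier is the methylsulfonyl member's in the gas phase and in the conductor-like model of acetonitrile.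

How often such an estimate holds was counted on some computed cases of the class; for further cases it may hold less often.

Outside that comparison, on the same geometries, the more reliable ωB97M-V/def2-TZVP gives gas-phase barriers of 18.8 kcal/mol for the methylsulfonyl member and 21.7 kcal/mol for the trifluoromethyl member.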